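`CCOC(=O)[CH2:3]/[CH:5]=[CH:6]\[CH:2]=[CH:7]/[CH:1]=[CH2:10]>>CCOC(=O)/[CH:3]=[CH:5]/[CH:6]=[CH:2]\[CH:7]=[CH:1]/[CH3:10]`

`NC(=O)[CH2:3]/[CH:5]=[CH:6]\[CH:2]=[CH:7]/[CH:1]=[CH2:10]>>NC(=O)/[CH:3]=[CH:5]/[CH:6]=[CH:2]\[CH:7]=[CH:1]/[CH3:10]`

Taken from left to right as drawn, the one reaction is a [1,7]-sigmatropic hydrogen shift and so is the other.

The ethoxycarbonyl member and the carbamoyl member are built on the same open chain of seven carbons, running C3, C5, C6, C2, C7, C1, C10, and the bond changes are the same in each. On the left-hand side, C3 is a saturated carbon carrying the group and two hydrogens, one of them H3. It is joined by a single bond to a run of three double bonds, C5-C6, C2-C7 and C1-C10, which ends in a methylene at C10. On the right-hand side, the chain ends in a methyl group at C10. The H3-C10 bond is new there, and the H3-C3 bond is gone. C3-C5, C6-C2 and C7-C1 each rise to a double bond; C5-C6, C2-C7 and C1-C10 each drop to a single bond.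

The one change from member to member is the group on C3: ethoxycarbonyl in the ethoxycarbonyl member, carbamoyl in the carbamoyl member. Each is joined to the chain through its carbonyl carbon. On both sides the group sits directly on C3, an atom whose bonds change, at the opposite end of the chain from C10.

Two reaction energies within 1.0 kcal/mol of each other are too close to call; otherwise the more negative one is named as the lower; the level B3LYP-D3(BJ)/def2-SVP and electronic energy are common to the four reaction energies; the four numbers rest on the structures optimised in the gas phase; a reaction energy is, for both members, the difference between the reactant and the product, each at its lowest located minimum, left-hand side subtracted from right-hand side.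

The ethoxycarbonyl member's reaction energy in the gas phase amounts to -6.7 kcal/mol, the carbamoyl member's to -5.1 kcal/mol: the ethoxycarbonyl member is lower in reaction energy by 1.6 kcal/mol.

In a conductor-like polarizable continuum model of acetonitrile the ethoxycarbonyl member shows a reaction energy of -7.0 kcal/mol, the carbamoyl member one of -6.1 kcal/mol: too close to call, the difference being 0.9 kcal/mol.

Subtracting the ethoxycarbonyl member's reaction energy from the carbamoyl member's gives the energy of a formal exchange: the carbamoyl member's reaction forwards, the ethoxycarbonyl member's backwards.

Between the gas phase and the conductor-like model of acetonitrile the shifts in reaction energy are -0.3 kcal/mol for the ethoxycarbonyl member, -1.0 kcal/mol for the carbamoyl member; with its sign, the difference is +1.6 kcal/mol before and +0.9 kcal/mol after the change, 0.7 kcal/mol apart.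

For 140 pairs from 63 reactions of the class, a reaction energy shifts by 0.2 kcal/mol in the median, a difference by 0.2 kcal/mol (sizes only); eight in ten differences change by 0.6 kcal/mol at most; ranking is possible in the gas phase for 90 pairs: in the conductor-like model of acetonitrile the ranking comes out the same in 87, opposite in none, too close to call in 3; this pair was itself counted.

For one more pair from the class, the difference in the gas phase is kept as the estimate in the conductor-like model of acetonitrile, with 0.6 kcal/mol either way covering eight cases out of ten; of the 90 ranked pairs the ranking survives in 87; in this class one reaction energy alone shifts no more than a difference changes: 0.2 kcal/mol against 0.2 kcal/mol in the median; agreement between the two settings is counted; the accuracy of the continuum model is a separate matter.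

The rule, applied to this pair, misses by 0.7 kcal/mol, outside the 0.6 kcal/mol allowed; and a ranking is possible in the gas phase (the ethoxycarbonyl member lower) but not in the conductor-like model of acetonitrile.

How often such an estimate holds was counted on some computed cases of the class; for further cases it may hold less often.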